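How high is the barrier of this step, given that I keep seeing several different numbers for one and the same saddle point?

Let us start with what stands in the drawing: `Clc1cccc([N:7]=[N+:3]=[N-:8])c1.COC(=O)[CH:6]=[CH2:4]>>COC(=O)[C@@H:6]1[N:7](c2cccc(Cl)c2)[N:3]=[N:8][CH2:4]1`. On the left, N7 carries the aryl ring with its meta chlorine, N3 is the middle nitrogen and N8 the terminal one. C6 carries the ester group, and C4 is the methylene end of the double bond. Two bonds form, N7-C6 and N8-C4, and a ring of five atoms closes.

As drawn, from left to right, this step is a 1,3-dipolar cycloaddition of an azide to an alkene.

From the structures one would expect the chlorine to draw electron density from the aryl ring and from N7. The forecaster reasoned that this should make the azide a somewhat weaker donor. It thought that the barrier should go up slightly compared with an unsubstituted aryl azide. For the whole step, the forecaster reasoned that two pi bonds would be traded for two sigma bonds. It expected the product to keep a nitrogen-nitrogen double bond and to gain conjugation between the aryl ring and the amine nitrogen. It concluded that the step should release energy.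

To talk about energies we need a setting. The setting, unless another is named: electronic energy, ωB97M-V/def2-TZVP//B3LYP-D3(BJ)/def2-SVP, the gas phase, with a barrier measured from the separated molecules. In the calculation the step then has a barrier of 15.6 kcal/mol at ωB97M-V/def2-TZVP//B3LYP-D3(BJ)/def2-SVP in the gas phase, in electronic energy, above the separated molecules. The blind forecast of 18.5 kcal/mol for the barrier in electronic energy above the separated molecules at ωB97M-V/def2-TZVP//B3LYP-D3(BJ)/def2-SVP in the gas phase was 2.9 kcal/mol too high.

Now we go through the kinds of energy one at a time, all for the same saddle point and the same zero. With zero-point energy the saddle point stands at a barrier of 16.9 kcal/mol at ωB97M-V/def2-TZVP//B3LYP-D3(BJ)/def2-SVP in the gas phase, in electronic energy with zero-point energy, above the separated molecules. Enthalpy gives a barrier of 16.2 kcal/mol at ωB97M-V/def2-TZVP//B3LYP-D3(BJ)/def2-SVP in the gas phase, in enthalpy, above the separated molecules. For free energy the count arrives at a barrier of 30.2 kcal/mol at ωB97M-V/def2-TZVP//B3LYP-D3(BJ)/def2-SVP in the gas phase, in free energy (harmonic, 1 atm), above the separated molecules. Another treatment of the low modes brings a barrier of 31.2 kcal/mol at ωB97M-V/def2-TZVP//B3LYP-D3(BJ)/def2-SVP in the gas phase, in free energy (low modes after Grimme, 1 atm), above the separated molecules. The standard state is the reference concentration or pressure at which each species is counted, and for dissolved molecules that reference is a fixed molar concentration. On that molar reference the count ends at a barrier of 29.3 kcal/mol at ωB97M-V/def2-TZVP//B3LYP-D3(BJ)/def2-SVP in the gas phase, in free energy (low modes after Grimme, 1 M), above the separated molecules.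

Every number so far is counted from the separated molecules. The other starting point is the complex that the two partners form. From that complex the step shows a barrier of 22.7 kcal/mol at ωB97M-V/def2-TZVP//B3LYP-D3(BJ)/def2-SVP in the gas phase, in electronic energy, above the complex of the two partners. In free energy the same complex gives a barrier of 24.6 kcal/mol at ωB97M-V/def2-TZVP//B3LYP-D3(BJ)/def2-SVP in the gas phase, in free energy (low modes after Grimme, 1 M), above the complex of the two partners.

Now to where the step leads. The path has a reaction energy of -21.5 kcal/mol at ωB97M-V/def2-TZVP//B3LYP-D3(BJ)/def2-SVP in the gas phase, in electronic energy, between the minima at the two ends of the path. The step has a reaction energy of -29.0 kcal/mol at ωB97M-V/def2-TZVP//B3LYP-D3(BJ)/def2-SVP in the gas phase, in electronic energy, between the separate, relaxed molecules of the two sides. The blind forecast of -26.0 kcal/mol for the reaction energy in electronic energy between the separate, relaxed molecules of the two sides at ωB97M-V/def2-TZVP//B3LYP-D3(BJ)/def2-SVP in the gas phase was 3.0 kcal/mol too high.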